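Let us read off what sits on the reacting atoms, straight from the drawing: `C1CC([C:1]([CH:8]=[C:9]=[O:7])=[O:3])C1.CO[C:6]#[CH:2]>>CO[c:6]1[o:3][c:1](C2CCC2)[cH:8][c:9](=[O:7])[cH:2]1`. What do you see at C1? It carries a cyclobutyl group, and it is also a carbonyl carbon, with O3 as its oxygen. Next to it stands C8, which bears one hydrogen and links C1 to C9. C9 carries O7, so C8, C9 and O7 make up the cumulated end of the molecule. The cyclobutane ring has four members on the left of the arrow and four on the right, and none of its bonds is among those that change. And the partner? It brings two reacting atoms, C6 and C2, joined by a triple bond. C6 bears a methoxy group through that group's oxygen, and C2 bears one hydrogen. So the two ends of the triple bond differ: one has an oxygen on it, the other a hydrogen.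

The step drawn here, read from left to right, is a [4+2] cycloaddition of an alpha-oxoketene with an alkyne to a 4H-pyran-4-one.

What does that mean, atom by atom? Two bonds form. O3-C6 forms, joining the carbonyl oxygen to the carbon with the methoxy group. C9-C2 forms, joining the central carbon of the ketene to the carbon with the hydrogen. Walk round the new ring of the product: O3, C6, C2, C9, C8, C1 and back to O3, six atoms in all. No drawn bond breaks; the other changes are changes of order. C1-C8 rises to a double bond. O3-C1 drops to a single bond, and so does C8-C9. C6-C2, a triple bond in the alkyne, drops to a double bond.

Where do the groups end up? The cyclobutyl group is still on C1 and the methoxy group still on C6, so O3 now stands between the two substituted ring carbons. C8 and C2 each still have their hydrogen, and they stand on either side of C9. In the product O7 sits on C9 as the carbonyl oxygen of the ring.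

How far a bond has come means the share that it has made of its change in Wiberg bond order between the path's two ends; energies are electronic, at B3LYP-D3(BJ)/def2-SVP, in the gas phase, counted from the complex of the two partners. The step has a barrier of 10.2 kcal/mol and a reaction energy of -67.4 kcal/mol. The saddle point in numbers: O3-C6 2.64 Å (bond order 0.03) and C9-C2 2.11 Å (bond order 0.30). The 102 steps of its class, computed alike, have a median of 24% for how far the two forming bonds have come at the saddle point, and eight of ten lie between 15% and 27%; here it is 15% on the mean: this step lies at the lower edge of that span, within a point of its end. Of these steps the half with a reaction energy of -58.8 kcal/mol or under has its saddle points at a median of 21%, the other half at 26%: in this class the bonds have come less far at the saddle points of the more downhill steps; this step is of the more downhill half. Three classes computed alike, in the order of their median reaction energies, each with that median and with the median of how far the bonds have come at its saddle points: this step's class, 102 steps: -58.8 kcal/mol, 24%; a six-electron ring closure of a dienylketene to a cyclohexa-2,4-dienone, 118 steps: -28.6 kcal/mol, 27%; an electrocyclic ring opening of a cyclobutenone to a vinylketene, 697 steps: -1.1 kcal/mol, 59%. Of every 100 steps of this step's class 0 have the bond in O3-C6's place further along at the saddle point, 81 the one in C9-C2's place, and in 19 the two are level or no call can be made; in this step C9-C2 is the further along. A next step of this step's class has 9 points to allow for around the class's median: eight of ten or more of its steps keep within that; less far the more downhill that next step is.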